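Notes to self on `[H]/N=[CH:9]/[O:5][CH:7]=[CH2:4]>>[H]/N=[CH:9]/[CH2:4][CH:7]=[O:5]`. Read the drawing first. C9 is an imine carbon: it carries the double bond to nitrogen, one hydrogen, and the single bond to O5. O5 is an ether oxygen sitting between C9 and the vinyl carbon C7. C7 is double-bonded to the terminal methylene carbon C4. In the product `[H]/N=[CH:9]/[CH2:4][CH:7]=[O:5]`, C9 sits on C4 and C7 has become an aldehyde carbon.

The bookkeeping: C9-O5 breaks and C4-C9 forms. C4-C7 drops to a single bond, and C7-O5 rises to a double bond. The reacting atoms C9, O5, C7 and C4 make a ring of four atoms at the transition state.

What would one say with no numbers at hand? The forecaster reasoned that a four-centred arrangement would overlap poorly, so it expected the barrier to be well above that of a six-centred shift. It thought the imine group on C9 could spread out charge as the bond to oxygen loosens, and it expected this polarisation to take something off the cost. The forecaster argued that the strong carbonyl group made in the product should also pull the barrier down. For the geometry the forecaster pictured C9 bridging O5 and C4, with the carbon-oxygen bond expected to be stretched well beyond its normal length and the new carbon-carbon bond expected to be long. It judged that the breaking bond would have lost more of its bond order than the forming bond would have won, so C9-O5 should be the further along.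

Bond orders (Wiberg, IAO basis) and IAO charges are ours, at B3LYP-D3(BJ)/def2-SVP on the geometries of the RGD1 data set. The saddle point and the energies are that set's own: electronic energies at B3LYP-D3/TZVP in the gas phase, each side as the set optimised it. The set assigned the saddle point to this reaction with a trained classifier, and it reports no path followed from it at a DFT level. In the set the step runs the other way round, from the side told here as the product; the barrier at the set's level is counted from the set's own energies of the saddle point and of the side told here as the reactant.

How long are the two bonds to C9 at the saddle point? The optimised structure has 1.81 Å for C9-O5 and 2.09 Å for C4-C9 at the transition state. For the breaking bond, the forecast of 1.85 Å for C9-O5 was 0.04 Å too long, which counts as a hit. The forecast of 2.05 Å for C4-C9 was 0.04 Å too short, which counts as a hit.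

How far has each come? The bond orders: a C9-O5 bond order of 0.47 and a C4-C9 bond order of 0.43. As shares of the change, C9-O5 has made 56% of its change in bond order, and C4-C9 has made 42% of its change in bond order. On comparing these two, the blind forecast that C9-O5 would be further along than C4-C9 at the transition state has the numbers leaning in its favour: they put C9-O5 ahead, though not by enough on every measure for a firm call. The other two ring bonds show a C4-C7 bond order of 1.35 at the transition state and a C7-O5 bond order of 1.49. Averaged, the two forming and breaking bonds have made 49% of their change in bond order on average, and the transition state is central.

How high is it? The calculation gives a barrier above the reactant that comes to 59.2 kcal/mol. Set against that number, the blind forecast of 42.0 kcal/mol for the barrier was 17.2 kcal/mol too low. The two sides compare with a reaction energy that comes to -7.3 kcal/mol. The way back has a reverse barrier of 66.4 kcal/mol above the product.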